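How high is the barrier for this step, and where on the path does its transition state stand?

Let us begin with what the forecaster could see, and what not. The forecaster could see the drawn structures, the bonds that change, the level and the medium; it could see no number of the calculation. You and it start from the same drawing: `[CH2:9]=[S+:7][O-:2].C[C:6](C)=[CH:1]c1ncco1>>C[C:6]1(C)[O:2][S:7][CH2:9][C@@H:1]1c1ncco1`.

The step drawn here, read from left to right, is a 1,3-dipolar cycloaddition of a sulfine (a thiocarbonyl oxide) to an alkene.

Partner A is `[CH2:9]=[S+:7][O-:2]`, which bears O2, S7 and C9, and partner B is `C[C:6](C)=[CH:1]c1ncco1`, which bears C1 and C6. Read the labels with care. In partner A, S7 stands between O2 and C9. In partner B, C6 carries two methyl groups and C1 carries the oxazole ring. C9 joins C1 and O2 joins C6, so a five-membered ring closes, made of C6, O2, S7, C9 and C1. C9-S7 drops to a single bond and C1-C6 drops to a single bond.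

What would follow from the drawing alone? The forecaster reasoned that C9-C1 would be the stronger, better-matched interaction. O2 would have to approach the carbon flanked by two methyl groups, so the forecaster expected O2-C6 to stay the longer distance of the two. A reactive sulfine and a conjugated alkene should make the step easy, while the two methyl groups and the lost conjugation with the oxazole ring should raise the cost. From those two sides the forecaster inferred a single figure for the barrier. The forecaster reasoned that trading two double bonds for two new single bonds should release energy, and that the transition state should sit central along the path.

Now to the calculation. The path has a single stage, and its saddle point carries a single imaginary frequency of 428i cm-1.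

The distances come next. The optimised saddle point has a C9-C1 distance of 2.26 Å at the transition state, on its way to a C9-C1 distance of 1.53 Å at the product end of the path. The blind forecast of 2.20 Å for C9-C1 at the transition state is 0.06 Å shorter than the calculated value and counts as a hit. For the carbon-oxygen bond the same structure has an O2-C6 distance of 2.16 Å, on its way to an O2-C6 distance of 1.44 Å at the product end of the path. The blind forecast of 2.50 Å for O2-C6 at the transition state is 0.34 Å longer than the calculated value. The guess that O2-C6 would stay the longer distance of the two does not hold: it is the shorter.

What does reaching this point cost? Unless something else is named, an energy here is an electronic energy at ωB97M-V/def2-TZVP on geometries from B3LYP-D3(BJ)/def2-SVP in the gas phase, and a barrier is counted from the complex of the two partners. Overall the step carries a -29.3 kcal/mol reaction energy in electronic energy between the minima at the two ends of the path at ωB97M-V/def2-TZVP//B3LYP-D3(BJ)/def2-SVP in the gas phase. One way to look at the climb is to split it into the cost of reshaping each partner and the pull between them. The 13.7 kcal/mol of electronic energy to distort partner A, the 10.8 kcal/mol of electronic energy to distort partner B and the electronic interaction energy of -15.9 kcal/mol between them add up to the barrier of 8.6 kcal/mol in electronic energy above the separated molecules at B3LYP-D3(BJ)/def2-SVP in the gas phase. Of the two reshaping costs, the electronic distortion energy of partner A at B3LYP-D3(BJ)/def2-SVP in the gas phase, 13.7 kcal/mol, is larger than that of partner B, 10.8 kcal/mol. The height you asked about comes out as a barrier of 24.9 kcal/mol in electronic energy above the complex of the two partners at ωB97M-V/def2-TZVP//B3LYP-D3(BJ)/def2-SVP in the gas phase. The blind forecast of 17.0 kcal/mol for the barrier in electronic energy above the complex of the two partners at ωB97M-V/def2-TZVP//B3LYP-D3(BJ)/def2-SVP in the gas phase lies 7.9 kcal/mol under the calculated value.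

The last thing you asked is where on the path the transition state stands. Bond orders are Wiberg bond orders in the IAO basis and charges are IAO charges, at B3LYP-D3(BJ)/def2-SVP. At that point the structure has a bond order of 0.36 for C9-C1 at the transition state and a bond order of 0.30 for O2-C6. The two bonds drawn double on the left of the arrow show a bond order of 1.38 for C9-S7 and a bond order of 1.39 for C1-C6. Between the partners, partner A has taken up 0.10 e of charge at the transition state, and partner B has given up 0.10 e of charge at the transition state. C9-C1 has covered 36% of the way to its product bond order at the transition state, and O2-C6 has covered 33% of the way to its product bond order. C9-C1 and O2-C6 are about equally far along at the transition state. On average the two forming bonds stand at 34% of their change in bond order at the transition state. The blind forecast that the transition state would be central does not hold: the transition state is early.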